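`CC[N+:5](=[CH2:7])[O-:9].C[N:1]=[CH2:3]`

The ring in which the bonds change has five atoms, read in turn as N5, C7, N1, C3 and O9, and it is assembled in `CC[N+:5](=[CH2:7])[O-:9].C[N:1]=[CH2:3]>>CC[N:5]1[CH2:7][N:1](C)[CH2:3][O:9]1`. The step drawn here, read from left to right, is a 1,3-dipolar cycloaddition of a nitrone to an imine. On the left stands the nitrone `[CH2:7]=[N+:5]([O-:9])CC`, with an ethyl group on N5, a formal positive charge on that nitrogen, a formal negative charge on O9 and a methylene end at C7. Beside it stands the imine `[CH2:3]=[N:1]C`, with a methyl group on N1 and a methylene end at C3. Two bonds form, C7-N1 and O9-C3. C7-N5 drops to a single bond, and N1-C3 drops to a single bond. The transition state treated here is the exo one, with methyl as the reference group.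

How high does this saddle point stand above the two molecules? Does a single figure answer that, or does the answer change with the kind of energy quoted? Barriers are counted from the separated molecules; unless something else is named they are given in electronic energy, in the gas phase, at ωB97M-V/def2-TZVP//B3LYP-D3(BJ)/def2-SVP. On that footing the calculation finds a barrier in electronic energy above the separated molecules at ωB97M-V/def2-TZVP//B3LYP-D3(BJ)/def2-SVP in the gas phase that comes to 13.7 kcal/mol.

Zero-point energy is the vibrational energy that a molecule keeps even in its lowest vibrational state. With this term included, the saddle point shows a barrier in electronic energy with zero-point energy above the separated molecules at ωB97M-V/def2-TZVP//B3LYP-D3(BJ)/def2-SVP in the gas phase that comes to 15.6 kcal/mol. Seen as a shift, going from electronic energy to electronic energy with zero-point energy at B3LYP-D3(BJ)/def2-SVP in the gas phase raises the barrier, counted from the separated molecules, by 2.0 kcal/mol. Enthalpy is the next kind of energy, and for it the computed value is a barrier in enthalpy above the separated molecules at ωB97M-V/def2-TZVP//B3LYP-D3(BJ)/def2-SVP in the gas phase that comes to 14.8 kcal/mol.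

Free energy comes next, in its harmonic form. Here the saddle point has a barrier in free energy (harmonic, 1 atm) above the separated molecules at ωB97M-V/def2-TZVP//B3LYP-D3(BJ)/def2-SVP in the gas phase that comes to 27.7 kcal/mol. As a shift from the starting kind of energy, going from electronic energy to free energy (harmonic, 1 atm) at B3LYP-D3(BJ)/def2-SVP in the gas phase raises the barrier, counted from the separated molecules, by 14.0 kcal/mol. The treatment of the low modes is a further choice within the same quantity, and with it the calculation arrives at a barrier in free energy (low modes after Grimme, 1 atm) above the separated molecules at ωB97M-V/def2-TZVP//B3LYP-D3(BJ)/def2-SVP in the gas phase that comes to 28.1 kcal/mol.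

The standard state remains as the last choice. The harmonic treatment then yields a barrier in free energy (harmonic, 1 M) above the separated molecules at ωB97M-V/def2-TZVP//B3LYP-D3(BJ)/def2-SVP in the gas phase that comes to 25.8 kcal/mol, and the treatment of low modes yields a barrier in free energy (low modes after Grimme, 1 M) above the separated molecules at ωB97M-V/def2-TZVP//B3LYP-D3(BJ)/def2-SVP in the gas phase that comes to 26.2 kcal/mol.

The path ends at the five-membered ring of `CCN1CN(C)CO1`. The step has a reaction energy in electronic energy between the minima at the two ends of the path at ωB97M-V/def2-TZVP//B3LYP-D3(BJ)/def2-SVP in the gas phase that comes to -20.6 kcal/mol. The same path shows a reaction energy in electronic energy between the minima at the two ends of the path at B3LYP-D3(BJ)/def2-SVP in the gas phase that comes to -15.8 kcal/mol.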